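`CC[C:4]#[N+:2][O-:7].CO[C:3]#[C:9]C>>CC[c:4]1[n:2][o:7][c:3](OC)[c:9]1C`

`CC[C:4]#[N+:2][O-:7].C[C:9]#[C:3]Br>>CC[c:4]1[n:2][o:7][c:3](Br)[c:9]1C`

Each of the two reactions drawn here, read from left to right, is a 1,3-dipolar cycloaddition of a nitrile oxide to an alkyne.

The methoxy member and the bromo member share the same nitrile oxide, `CC[C:4]#[N+:2][O-:7]`. Its reacting atoms are C4, N2 and O7: C4 carries an ethyl group and is triple-bonded to N2, which bears a formal positive charge, and N2 is singly bonded to O7, which bears a formal negative charge. The other partner in each case is an alkyne whose triple bond joins C3 and C9, and C9 carries a methyl group in both. Two bonds form, C4-C9 and O7-C3, and they close a ring of five atoms: C4, N2, O7, C3 and C9. No bond is drawn as breaking outright; C4-N2 and C9-C3, triple in the reactants, stand as ring bonds in the product. The one group that is changed sits on C3, an atom that gains a bond: the methoxy member has a methoxy group there, attached through its oxygen, and the bromo member has a bromine atom. Each product is an isoxazole with the ethyl group on C4, the methyl group on C9 and the varied group on C3.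

Two barriers that lie 1.0 kcal/mol or less apart count as too close to call; all barriers here are electronic energies in the gas phase; both levels use one set of geometries, optimised at B3LYP-D3(BJ)/def2-SVP; either member's barrier starts from the separated molecules. The barriers at B3LYP-D3(BJ)/def2-SVP are 10.8 kcal/mol for the methoxy member and 14.3 kcal/mol for the bromo member; the gap is 3.5 kcal/mol, and the lower barrier is the methoxy member's. At B3LYP-D3(BJ)/def2-TZVP, the methoxy member has a barrier of 13.5 kcal/mol and the bromo member one of 16.4 kcal/mol; between the two lies a gap of 2.9 kcal/mol, the methoxy member being the lower. The barriers move by +2.7 kcal/mol for the methoxy member and by +2.1 kcal/mol for the bromo member between B3LYP-D3(BJ)/def2-SVP and B3LYP-D3(BJ)/def2-TZVP; taken as the bromo member's barrier less the methoxy member's, the gap is +3.5 kcal/mol at B3LYP-D3(BJ)/def2-SVP and +2.9 kcal/mol at B3LYP-D3(BJ)/def2-TZVP, a move of 0.6 kcal/mol. Among 342 counted pairs that 234 reactions of the class form, 2.6 kcal/mol is the median size of a barrier's move and 0.3 kcal/mol that of a gap's; eight of ten gaps move by 0.8 kcal/mol or less; 180 of the pairs have a gap that is called at B3LYP-D3(BJ)/def2-SVP: at B3LYP-D3(BJ)/def2-TZVP the order is kept in 157 of these, turned round in none and too close to call in 23; the class's count takes in this pair too. If a further pair of this class is in question, take the gap at B3LYP-D3(BJ)/def2-SVP as the estimate of the gap at B3LYP-D3(BJ)/def2-TZVP, usually to within 0.8 kcal/mol; the barriers themselves move at least twice as far: 2.6 kcal/mol in the median against 0.3 kcal/mol; how true either level is lies outside these numbers. This pair's gap moves by 0.6 kcal/mol, within the allowance of 0.8 kcal/mol; the order of the two holds, with the methoxy member the lower at B3LYP-D3(BJ)/def2-SVP as at B3LYP-D3(BJ)/def2-TZVP.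

How often such an estimate holds was counted on some computed cases of the class; for further cases it may hold less often.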